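Let us begin at the reactant end of the path, before any bond has started to change. Put the whole step on the board: `C[C:3]1=[C:10](c2cc(F)cc(F)c2)[O:6][C:7](=[O:9])[C:8]1=[O:4]>>C[C:3]([C:10](c1cc(F)cc(F)c1)=[O:6])=[C:8]=[O:4].[C-:7]#[O+:9]`. The step drawn here, read from left to right, is a loss of carbon monoxide from a furan-2,3-dione to an alpha-oxoketene.

What do you have on the left? The reactant holds a five-membered ring of four carbons and one oxygen. Walk round it and you meet C3, C10, O6, C7 and C8, and then C3 again. C3 and C10 share the ring's carbon-carbon double bond. C7 and C8 are neighbours, and each carries a carbonyl oxygen: O9 on C7, O4 on C8. O6 links C7 to C10.

What sits on these atoms? C3 bears a methyl group. C10 bears a phenyl ring with a fluorine on both meta positions. C7 and C8 carry no group beyond their carbonyl oxygens, and no hydrogen stands directly on any atom of the five-membered ring.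

What has to happen to reach the right-hand side? Look at C7, which is bonded to O6, C8 and O9. For C7 to leave as carbon monoxide, O6-C7 breaks and C7-C8 breaks. Those are the two bonds that break, and no new bond forms between atoms that were apart. All else is a change of bond type among atoms that stay joined.

Take them one at a time. O6 stays on C10, and O6-C10 rises to a double bond: this is the ketone carbonyl of the product, with the difluorophenyl group still on its carbon. C3-C10 drops to a single bond. C8-C3 rises to a double bond. C8 is drawn with a double bond to O4 on both sides of the arrow, so C3, C8 and O4 make up the ketene unit, with the methyl group on C3. C7-O9 rises to the triple bond of carbon monoxide, drawn with a formal minus charge on C7 and a formal plus charge on O9.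

And what stands at the far right? The five-membered ring is gone, and you have two molecules: the alpha-oxoketene `C[C:3]([C:10](c1cc(F)cc(F)c1)=[O:6])=[C:8]=[O:4]` and carbon monoxide, `[C-]#[O+]`.

A bond's progress is the share made of its change in Wiberg bond order from end to end of the path; the energies, electronic, in the gas phase, at B3LYP-D3(BJ)/def2-SVP, count from the minimum at the reactant end of the path. 35.1 kcal/mol is the barrier, +24.8 kcal/mol the reaction energy. The saddle point has O6-C7 at 2.13 Å (bond order 0.21) and C7-C8 at 2.14 Å (bond order 0.31). 72%: so far, on the mean, the two breaking bonds have come at the saddle point; over 158 steps of the class, computed alike, the median is 69%, and the middle eight tenths run from 65% to 74%: this step lies inside that span. Cut in two at their median reaction energy, +18.8 kcal/mol, these steps part so: the less uphill half has its saddle points at a median of 67%, the other half at 72%: in this class the bonds have come less far at the saddle points of the less uphill steps; this step is of the more uphill half. Its class beside two others computed alike, in the order of their median reaction energies; each gives that median and the median of how far the bonds have come at the saddle points: a retro-Diels-Alder loss of dinitrogen from a 3,6-dihydropyridazine to a diene, 274 steps: -31.5 kcal/mol, 38%; a transfer of two hydrogens from an amine borane to a carbonyl group, 97 steps: -15.3 kcal/mol, 38%; this step's class, 158 steps: +18.8 kcal/mol, 69%. In 78 of every 100 steps of this step's class the bond that stands in O6-C7's place is further along at the saddle point than the one in C7-C8's, in 0 the other way round; in 22 the two are level or no call can be made; in this step O6-C7 is the further along. In this step's class the bonds have come within 5 points of the class's median in eight of ten or more of the steps: so much to allow for on a next step of the class; less far the less uphill that next step is. On the same geometries the more reliable ωB97M-V/def2-TZVP gives this step a reaction energy of +16.6 kcal/mol. At ωB97M-V/def2-TZVP the median reaction energy for this step's class would be about +12 kcal/mol in place of +18.8 kcal/mol.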